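Which bonds change in the step `CCC/[N:3]=[CH:4]/[N:1](C)[C:8](C)=O>>CCC[N:3](/[CH:4]=[N:1]/C)[C:8](C)=O`, and between which atoms? In the reactant, N3 carries a propyl group and is drawn with a double bond to C4, a carbon that bears one hydrogen. The single bond from C4 leads to N1, which carries a methyl group and an acetyl group. As drawn, from left to right, this step is a 1,3-shift of an acyl group between the two nitrogens of an amidine. The acyl carbon is C8, which bears a methyl group and a doubly bonded oxygen; its third bond, in the reactant, goes to N1. N1 has three neighbours there: C4, its methyl carbon and C8. N3 has two: C4 and the methylene end of the propyl chain. In the step, C8 passes from N1 to N3: C8-N1 breaks and C8-N3 forms. Between the two nitrogens, N1-C4 rises to a double bond and C4-N3 drops to a single bond. The product has N3 with three neighbours, namely the propyl chain, C4 and C8, while N1 has two, C4 and its methyl carbon. Barriers are heights above the reactant at its lowest located minimum; all barriers rest on electronic energies from B3LYP-D3(BJ)/def2-SVP; no structure was relaxed in a solvent model: each such model acts on the gas-phase geometries as they are. From the gas phase to a conductor-like polarizable continuum model of acetonitrile this step's barrier goes from 39.5 kcal/mol to 37.5 kcal/mol, a shift of -2.0 kcal/mol with the change of medium. Among the steps counted for the class, 86 in all, the median of the shifts is -2.1 kcal/mol, and -3.8 kcal/mol to -0.8 kcal/mol is the span of eight in ten; this step belongs to those counted and lies within that span. When a further step of the class is taken up, the barrier in the gas phase less 2.1 kcal/mol serves as the estimate of the one in the conductor-like model of acetonitrile; that estimate has a margin of 1.7 kcal/mol, the span's greatest distance from the median; that margin is on the change of medium alone; at 1.7 kcal/mol the margin is over half of the median's 2.1 kcal/mol: the rule says which way the barrier shifts rather than how far. For the step at hand, 39.5 kcal/mol less 2.1 kcal/mol gives 37.4 kcal/mol, and the calculation in the conductor-like model of acetonitrile has 37.5 kcal/mol, so that 0.1 kcal/mol lies between the two, inside the margin; had nothing been taken off, 2.0 kcal/mol would lie between the two.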